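`C/[N:2]=[CH:5]/[O:9][C:3](=O)c1ccccc1Cl>>C[N:2]([CH:5]=[O:9])[C:3](=O)c1ccccc1Cl`

`C/[N:2]=[CH:5]/[O:9][CH:3]=O>>C[N:2]([CH:5]=[O:9])[CH:3]=O`

One class holds both reactions shown: taken from left to right as drawn, either one is a Mumm rearrangement.

The 2-chlorophenyl member and the hydrogen member share one reacting frame, the four atoms N2, C5, O9 and C3, and the same change of bonds among them. On the left-hand side of each stands a single molecule in which N2 carries a methyl group and is double-bonded to C5, C5 is joined to O9, and O9 is joined to the carbonyl carbon C3. On the right-hand side of each stands a single molecule too, in which N2 carries both C5 and C3. The right-hand side has the new bond N2-C3, and O9-C3 is lost. C5-O9 rises to a double bond, and C5-N2 drops to a single bond. The one group that is changed is the substituent on C3: a 2-chlorophenyl ring, attached through a ring carbon, in the 2-chlorophenyl member, and a hydrogen atom in the hydrogen member. On the left-hand side that group sits on C3, an atom bonded to O9; on the right-hand side it sits on C3, an atom bonded to N2. In the 2-chlorophenyl member the chlorine stands on the ring carbon next to the one bonded to C3.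

A difference of 1.0 kcal/mol or less is too close to call; above that, the lower reaction energy is the more negative or less positive one; one definition serves both members: right-hand side less left-hand side, taken between the reactant and the product, each at its lowest located minimum; reactants and products keep the structures optimised at B3LYP-D3(BJ)/def2-SVP, at whichever level their energy is computed; what is compared throughout is the electronic reaction energy in the gas phase.

Taken at M06-2X/def2-TZVP, the reaction energy is -18.2 kcal/mol in the 2-chlorophenyl member's case and -20.4 kcal/mol in the hydrogen member's: the hydrogen member is lower in reaction energy by 2.2 kcal/mol.

The 2-chlorophenyl member's reaction energy at ωB97M-V/def2-TZVP amounts to -18.9 kcal/mol, the hydrogen member's to -20.7 kcal/mol: a difference of 1.8 kcal/mol, and the hydrogen member lies lower.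

The difference, the hydrogen member's reaction energy less the 2-chlorophenyl member's, is itself a reaction energy: that of a formal exchange, the hydrogen member's reaction run forwards and the 2-chlorophenyl member's run backwards.

The step from M06-2X/def2-TZVP to ωB97M-V/def2-TZVP changes the reaction energy of the 2-chlorophenyl member by -0.7 kcal/mol and that of the hydrogen member by -0.3 kcal/mol; that takes the difference from -2.2 kcal/mol to -1.8 kcal/mol: a change of 0.4 kcal/mol.

The count for this class covers 136 pairs built from 109 reactions: this change of level shifts a reaction energy by 0.3 kcal/mol and the difference within a pair by 0.2 kcal/mol, median sizes; in eight pairs out of ten the difference changes by at most 1.0 kcal/mol; 103 pairs can be ranked at M06-2X/def2-TZVP, and at ωB97M-V/def2-TZVP the ranking is unchanged in 102, reversed in none and lost, as too close, in 1; this pair was itself counted.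

If a further pair from the class is to be judged, no correction is applied: the difference at M06-2X/def2-TZVP is taken over at ωB97M-V/def2-TZVP, and eight times out of ten that misses by 1.0 kcal/mol or less; the lower member stays the lower in 102 of 103 pairs that can be ranked; the 0.2 kcal/mol of a difference compares with 0.3 kcal/mol for a reaction energy on its own: larger, though not double; what is measured is the change of level, not the error of either level.

Held against that rule, this pair's difference changes by 0.4 kcal/mol, within the rule's 1.0 kcal/mol; the ranking is the same both times: the hydrogen member lies lower at M06-2X/def2-TZVP and at ωB97M-V/def2-TZVP.

How often such an estimate holds was counted on some computed cases of the class; for further cases it may hold less often.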